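`[CH3:9][OH:7].C[C@H](C(F)(F)F)[CH:2]=[O:4]`

Which of the bonds H9-C2, H7-O4, H9-C9 and O7-H7 have to be made here, and which broken, in `[CH3:9][OH:7].C[C@H](C(F)(F)F)[CH:2]=[O:4]>>[CH2:9]=[O:7].C[C@H](C(F)(F)F)[CH2:2][OH:4]`? As drawn, from left to right, this step is an uncatalysed transfer of two hydrogens from an alcohol to a carbonyl group.

Start on the left with the alcohol, methanol, `[CH3:9][OH:7]`. Its carbon, C9, carries three hydrogens, and you can see that H9 is the one named as reacting; the other two remain on C9. Its oxygen, O7, bears H7 and is joined to C9 by a single bond.

What is the partner? It is the aldehyde `C[C@@H]([CH:2]=[O:4])C(F)(F)F`. Its carbonyl carbon, C2, is double-bonded to O4 and bears one hydrogen of its own. C2 is also joined to a carbon that carries a methyl group, a trifluoromethyl group and one hydrogen. That neighbouring carbon is a stereocentre, and none of its bonds stands among those that change. O4 bears no hydrogen.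

Where does each named hydrogen go? H9 passes from carbon to carbon: H9-C9 breaks and H9-C2 forms. H7 passes from oxygen to oxygen: O7-H7 breaks and H7-O4 forms. And what of the two carbon-oxygen bonds? C9-O7 rises to a double bond, and C2-O4 drops to a single bond.

What comes out on the right? You get formaldehyde, `[CH2:9]=[O:7]`, whose C9 bears two hydrogens and whose O7 bears none. You also get the alcohol `C[C@@H]([CH2:2][OH:4])C(F)(F)F`, in which C2 now bears two hydrogens and O4 bears the former H7.

Both barriers are electronic energies in the gas phase, counted from the separated molecules, on geometries from B3LYP-D3(BJ)/def2-SVP. 27.3 kcal/mol at M06-2X/def2-TZVP, 29.0 kcal/mol at ωB97M-V/def2-TZVP: this step's barrier moves by +1.7 kcal/mol between the two. Among the 92 steps of its class computed alike the median move is +1.3 kcal/mol; between +0.9 kcal/mol and +1.6 kcal/mol lie eight of ten: this step lies over the upper end of that span. Add the class's median to a barrier at M06-2X/def2-TZVP: in eight of ten or more of these steps the sum lay within 0.4 kcal/mol of the barrier at ωB97M-V/def2-TZVP; on a next step of the class allow for as much. For this step too the sum came within the allowance: 28.6 kcal/mol, 0.4 kcal/mol from its barrier at ωB97M-V/def2-TZVP; the allowance is the longer of the span's two sides, so a step beyond the span's nearer end can still lie within the allowance; with nothing added the two barriers lie 1.7 kcal/mol apart; this step is itself among the 92 steps counted.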